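Where on its path does the saddle point of the step `CC(C)(C)[C:3](=O)[O:9]/[C:4](C)=[CH:2]\[C:8](C(F)(F)F)=[O:7]>>CC(C)(C)[C:3](=O)[O:7]/[C:8](C(F)(F)F)=[CH:2]\[C:4](C)=[O:9]` lie, and where does that place it among the steps of its class?

The bond to be made is O7-C3, and the bond to be broken is O9-C3. Both belong to the acyl carbon C3, which passes from the oxygen O9 to the oxygen O7. The reactant is an enol ester: O9 joins C3 to the enol carbon C4, C4 is double-bonded to C2, and C2 carries the ketone carbon C8, whose carbonyl oxygen is O7. The product is an enol ester as well, with the roles of the two ends exchanged: O7 now joins C3 to the enol carbon C8, C8 is double-bonded to C2, and C2 carries the ketone carbon C4, whose carbonyl oxygen is O9.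

The step drawn here, read from left to right, is a 1,5-shift of an acyl group between the two oxygens of an enol ester of a 1,3-dicarbonyl compound.

The chain that carries the shift runs through the five atoms O9, C4, C2, C8 and O7, and each of its four bonds changes its order. C4-O9 rises to a double bond, and C8-C2 rises to a double bond. O7-C8 drops to a single bond, and C2-C4 drops to a single bond. No hydrogen moves in this step, and neither structure is drawn with a formal charge.

The groups at the reacting atoms stay where they are. C3 bears a tert-butyl group and keeps its own carbonyl oxygen, which carries no label, on both sides of the arrow. C4 bears a methyl group, and C8 bears a trifluoromethyl group. C2, between these two carbons, bears one hydrogen. The two ends of the chain therefore differ. The reactant has its ketone next to the trifluoromethyl group and its ester oxygen on the carbon with the methyl group. The product has its ketone next to the methyl group and its ester oxygen on the carbon with the trifluoromethyl group. Reactant and product are thus two isomers and two different molecules.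

How far a bond has come means the share that it has made of its change in Wiberg bond order between the path's two ends; energies are electronic, at B3LYP-D3(BJ)/def2-SVP, in the gas phase, counted from the minimum at the reactant end of the path.

The barrier comes to 12.2 kcal/mol, the reaction energy to -0.1 kcal/mol.

The saddle point has O7-C3 at 1.82 Å (bond order 0.41) and O9-C3 at 1.82 Å (bond order 0.41).

At the saddle point the two forming and breaking bonds have come 50% of their way on the mean; its class, 73 steps computed alike, has a median of 50%, with eight of ten from 49% to 51%: this step lies at that median.

Up to a reaction energy of +0.3 kcal/mol, their median, these steps make up the half with the lower reaction energies, with saddle points at a median of 50%; the other half at 51%: within a point of each other: in this class the two halves do not part; this step is of the half with the lower reaction energies.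

Its class beside two others computed alike, in the order of their median reaction energies; each gives that median and the median of how far the bonds have come at the saddle points: a 1,3-dipolar cycloaddition of an azomethine ylide to an alkyne, 123 steps: -67.2 kcal/mol, 21%; a ring closure of an alpha-diazoimine to a 1,2,3-triazole, 54 steps: -22.4 kcal/mol, 20%; this step's class, 73 steps: +0.3 kcal/mol, 50%.

Eight of ten or more of the steps of this step's class keep within one point of its median; allow for as much on a next step of the class.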